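How do I read this step, `[CH2:8]=[S+:9][O-:2].[CH2:1]=[CH2:5]>>[CH2:8]1[S:9][O:2][CH2:5][CH2:1]1`, from its structures?

Start at the reacting atoms: in `[CH2:8]=[S+:9][O-:2]` the carbon C8 carries two hydrogens, and in `[CH2:1]=[CH2:5]` C1 and C5 carry two hydrogens each. The step drawn here, read from left to right, is a 1,3-dipolar cycloaddition of a sulfine (a thiocarbonyl oxide) to an alkene.

The left side holds two molecules. The sulfine is a chain of three heavy atoms: C8 is double-bonded to S9, which bears a positive formal charge, and S9 is singly bonded to O2, which bears a negative formal charge. The alkene is ethene, with C1 double-bonded to C5. The right side holds one neutral molecule, `[CH2:1]1[CH2:5][O:2][S:9][CH2:8]1`, a saturated ring of five atoms running C8, S9, O2, C5, C1. Its new bonds are C8-C1 and O2-C5. None is gone outright: C8-S9 and C1-C5 each drop to a single bond.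

The energies are electronic, in the gas phase; one set of geometries, optimised at B3LYP-D3(BJ)/def2-SVP, serves both levels; each reaction energy is taken between the separate, relaxed molecules of the two sides. At B3LYP-D3(BJ)/def2-SVP this step's reaction energy is -46.7 kcal/mol; at B3LYP-D3(BJ)/def2-TZVP it is -29.9 kcal/mol; that is a shift of +16.8 kcal/mol. For this class (512 counted steps), the median shift is +18.3 kcal/mol, with eight of ten between +17.3 kcal/mol and +19.8 kcal/mol; this step is among those counted and lies under that span. For a further step of this class, the estimate of the reaction energy at B3LYP-D3(BJ)/def2-TZVP is the value at B3LYP-D3(BJ)/def2-SVP plus 18.3 kcal/mol, with a margin of 1.5 kcal/mol, as far as that span reaches from the median; such a margin covers the move from one level to the other and says nothing of the error left at the second. On this step: -46.7 kcal/mol plus 18.3 kcal/mol gives -28.4 kcal/mol, against -29.9 kcal/mol at B3LYP-D3(BJ)/def2-TZVP; the difference, 1.5 kcal/mol, is inside the margin; since the margin is the span's longer side, a step beyond the end nearer the median can still lie inside it.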